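`CC(C)[C@H:4]([CH:9]=[CH2:7])[S:1][C:5]#[N:6]`

In the reactant, C4 carries an isopropyl group, a hydrogen, the sulfur atom S1 and the alkene carbon C9, and C9 is doubly bonded to the terminal carbon C7. On the other side of S1 stands the cyano group, with C5 bonded to S1 and triply bonded to N6. The reaction as drawn is `CC(C)[C@H:4]([CH:9]=[CH2:7])[S:1][C:5]#[N:6]>>CC(C)/[CH:4]=[CH:9]/[CH2:7][N:6]=[C:5]=[S:1]`.

The step drawn here, read from left to right, is a [3,3]-sigmatropic rearrangement of an allylic cyanate or thiocyanate to an isocyanate or isothiocyanate.

For the discussion below, the bond orders are of Wiberg's kind, in the IAO basis. Between the two drawn structures, N6-C7 is a new bond and S1-C4 is lost. C4-C9 and S1-C5 rise to double bonds, C5-N6 drops from a triple to a double bond, and C9-C7 drops to a single bond. At the transition state, S1, C5, N6, C7, C9 and C4 form a ring of six atoms.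

From the structures, the forecaster reasoned that the step would pass through a single cyclic transition state in one smooth stage. The forecaster expected the secondary, allylic S1-C4 bond to be weak. The isopropyl group on C4 should help as that bond loosened. A trans disubstituted alkene between C4 and C9 should also lower the barrier. The forecaster guessed a figure for that barrier from these arguments alone. The forecaster reasoned that a weak bond to a large, polarizable sulfur atom would stretch considerably before N6-C7 had formed to any comparable degree. An exothermic step should not have a late transition state, and the forecaster concluded that this one would be central.

The level is B3LYP-D3(BJ)/def2-SVP in the gas phase, the energies are given in electronic energy and a barrier is counted from the minimum at the reactant end of the path, unless something else is named. The two bonds to follow are N6-C7 and S1-C4. 2% of the way along the stretch of the path in which the bonds change, the electronic energy at B3LYP-D3(BJ)/def2-SVP in the gas phase lies 4.9 kcal/mol above the minimum at the reactant end of the path; N6-C7 measures 2.87 Å (bond order 0.02), S1-C4 measures 2.03 Å (0.81).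

Where does the transition state lie? 48% of the stretch of the path in which the bonds change lies before the transition state. The blind forecast that the transition state would be central holds: early or late is judged here by the bond orders: on average the two forming and breaking bonds have come 48% of their way at the transition state (early under 40%, late over 60%), which makes it central; the place on the way, in per cent of the stretch, is a second measure.

How high is that transition state? The calculation gives a barrier that comes to 24.8 kcal/mol above the minimum at the reactant end of the path, in electronic energy at ωB97M-V/def2-TZVP//B3LYP-D3(BJ)/def2-SVP in the gas phase. The path itself has a barrier that comes to 16.3 kcal/mol above the minimum at the reactant end of the path, in electronic energy at B3LYP-D3(BJ)/def2-SVP in the gas phase. For this barrier, the blind forecast of 24.0 kcal/mol for the barrier in electronic energy above the minimum at the reactant end of the path at B3LYP-D3(BJ)/def2-SVP in the gas phase was 7.7 kcal/mol too high.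

In what order do S1-C4 and N6-C7 change? S1-C4 has made half of its change by 35% of the stretch of the path in which the bonds change, while N6-C7 has made half of its change by 60% of that stretch. At the saddle point itself, S1-C4 is further along than N6-C7 at the transition state. Concerning the sequence, the blind forecast that S1-C4 would change before N6-C7 along the path holds: along the path S1-C4 changes before N6-C7. The forecast that the path would run in one stage holds: along the path the bonds change in one stage.

Beyond the transition state, attention stays on N6-C7 and S1-C4. 74% of the way along the stretch of the path in which the bonds change, the electronic energy at B3LYP-D3(BJ)/def2-SVP in the gas phase lies 6.1 kcal/mol above the minimum at the reactant end of the path; N6-C7 measures 1.62 Å (bond order 0.79), S1-C4 measures 2.87 Å (0.06). The path goes on beyond the point at 74% of that stretch: the energy there is still 18.4 kcal/mol above the minimum at the product end of the path. The step comes out with a -12.3 kcal/mol reaction energy between the minima at the two ends of the path, in electronic energy at B3LYP-D3(BJ)/def2-SVP in the gas phase. This step's reaction energy is better taken from ωB97M-V/def2-TZVP, which on the same geometries gives -4.6 kcal/mol.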